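`[CH2:9]=[N+:8]=[N-:6].C[Si](C)(C)/[CH:2]=[CH:5]/C`

Two bonds have to be made: C9-C5 forms and N6-C2 forms. I start there and commit to it. No bond is marked as breaking. The others only change their order.

Let me place the atoms. The three-atom partner is `[CH2:9]=[N+:8]=[N-:6]`. C9 is its methylene end, N8 is the middle nitrogen with the formal positive charge, N6 is the terminal nitrogen with the formal negative charge. The alkene partner is `C[Si](C)(C)/[CH:2]=[CH:5]/C`. C2 carries the trimethylsilyl group. C5 carries the methyl group. The product is `C[Si](C)(C)[C@@H:2]1[N:6]=[N:8][CH2:9][C@H:5]1C`.

Now I trace the connections in the product. C9 is joined to C5. N6 is joined to C2. C9 and N6 are already linked through N8, and C2 and C5 are already linked to each other, so a ring closes. I count its members in the drawn product: C2, N6, N8, C9, C5. Five atoms. The methylene carbon ends up beside the methyl-bearing carbon. The terminal nitrogen ends up beside the silyl-bearing carbon.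

What else do the drawings show? C5-C2 drops to a single bond. C9-N8 drops to a single bond. The two nitrogens stay joined, drawn double on both sides, and I leave that bond alone.

My questions are these. Where do the atoms of the two new bonds stand at the start of the stretch in which the bonds change? Where on that stretch does the transition state lie? How long are the two new contacts there? How high is the barrier? Do the bonds change in one go or in separate stages?

I need conventions in place. For the energies, the level is B3LYP-D3(BJ)/def2-SVP in the gas phase and the energies are given in electronic energy, unless something else is named; a barrier is counted from the complex of the two partners. For the bonds, by bond order is meant the Wiberg bond order in the IAO basis.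

I look at the reactant end, at the two carbon and nitrogen contacts that are to become bonds. In the calculation, 1% into the stretch of the path in which the bonds change, the electronic energy at B3LYP-D3(BJ)/def2-SVP in the gas phase stands at 8.1 kcal/mol above the complex of the two partners; C9-C5 is 2.68 Å long (bond order 0.06), N6-C2 is 2.69 Å long (0.05).

Next I want the top of the profile. On its location, the transition state comes at 36% of the stretch of the path in which the bonds change. In terms of progress, judged by how far the bond changes have come, the transition state is early.

What do the two contacts look like at that place? Here the reacting atoms form a ring of five atoms, and 36% into the stretch of the path in which the bonds change, the electronic energy at B3LYP-D3(BJ)/def2-SVP in the gas phase stands at 17.0 kcal/mol above the complex of the two partners; C9-C5 is 2.20 Å long (bond order 0.37), N6-C2 is 2.38 Å long (0.28).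

Now each new bond on its own. For the carbon-carbon contact, C9-C5 is half changed at 43% of the stretch of the path in which the bonds change. For the nitrogen-carbon contact, N6-C2 is half changed at 53% of that stretch.

One go or several? The computed path settles that: along the path the bonds change in one stage.

That leaves the height. The path's own top corresponds to a barrier in electronic energy above the complex of the two partners at B3LYP-D3(BJ)/def2-SVP in the gas phase that comes to 17.0 kcal/mol. A single-point refinement on the same geometries yields a barrier in electronic energy above the complex of the two partners at ωB97M-V/def2-TZVP//B3LYP-D3(BJ)/def2-SVP in the gas phase that comes to 19.7 kcal/mol.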